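`C[C:5](O)([C-:1]=[NH2+:6])[CH2:4]C#N`

The reactant has C5 as its branching centre, which bears a methyl group, a hydroxyl group, the methylene carbon C4 and the carbon C1: `C[C:5](O)([C-:1]=[NH2+:6])[CH2:4]C#N>>C/[C:5](O)=[C:1](/[NH2:6])[CH2:4]C#N`. In this step, as in every member of its class, a carbon-carbon bond forms, a carbon-carbon bond breaks, a carbon-carbon single bond becomes a double bond and a carbon-nitrogen double bond becomes a single bond; the members are steps that start from one molecule, all from a public data set and recomputed here. Membership goes by the changing bonds and by which of them share an atom, not by what else the molecule bears; the largest member has 10 non-hydrogen atoms. C4 bears a cyano group and is bonded to C5 in the reactant. C1 carries a formal negative charge and is bonded to two atoms alone, C5 and N6. Its bond to N6 is drawn double, and N6 bears two hydrogens and a formal positive charge. The two charges stand on adjacent atoms, and the molecule as a whole is neutral. In the step, the methylene group with its cyano group passes from C5 to C1: C4-C1 forms and C4-C5 breaks. In the same step C1-N6 drops to a single bond and C5-C1 rises to a double bond. At the saddle point C1, C4 and C5 form a three-membered ring, with N6 outside it. The product carries formal charge on no atom: C1 now bears the methylene group and an amino group, and the new double bond joins it to C5, which bears the methyl and hydroxyl groups. Geometries from B3LYP-D3(BJ)/def2-SVP; on them electronic energies in the gas phase, barriers from the minimum at the reactant end of the path. Between B3LYP/def2-SVP and B3LYP-D3(BJ)/def2-SVP this step's barrier moves by -0.9 kcal/mol: from 35.2 kcal/mol to 34.3 kcal/mol. Eight of ten of the 137 steps of its class computed alike show a move between -0.4 kcal/mol and +0.6 kcal/mol, with a median of +0.2 kcal/mol: this step lies under the lower end of that span. The class's median move is small, +0.2 kcal/mol, so it is the allowance that counts; for a next step computed alike expect the barrier at B3LYP-D3(BJ)/def2-SVP within 0.6 kcal/mol of its barrier at B3LYP/def2-SVP plus the class's median: in the class itself that held for eight of ten or more of the steps. If nothing is added, this step's barrier at B3LYP/def2-SVP is 0.9 kcal/mol off the one at B3LYP-D3(BJ)/def2-SVP; adding the median gives 35.4 kcal/mol and leaves 1.1 kcal/mol: outside the allowance; for this one step adding the median widens the miss. The 137 steps counted include this step.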